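`CC(C)(C)[N+:9](=[CH2:1])[O-:3].Br[C:8]#[CH:6]>>CC(C)(C)[N:9]1[CH2:1][C:8](Br)=[CH:6][O:3]1`

`CC(C)(C)[N+:9](=[CH2:1])[O-:3].C[C:8]#[CH:6]>>CC(C)(C)[N:9]1[CH2:1][C:8](C)=[CH:6][O:3]1`

As drawn, from left to right, either reaction is a 1,3-dipolar cycloaddition of a nitrone to an alkyne.

The single change between the two structures is the group on C8 of the alkyne: a bromine atom in the bromo member, a methyl group in the methyl member. The nitrone is the same molecule in both: a methylene end, C1, double-bonded to a positively charged nitrogen, N9, which also carries a tert-butyl group and the negatively charged oxygen O3. The alkyne partner is bromoacetylene in the bromo member and propyne in the methyl member. Its triple bond runs between C8 and C6, and C6 carries a hydrogen. In both reactions two bonds form: C1-C8 joins the methylene end of the nitrone to the substituted alkyne carbon, and O3-C6 joins the nitrone oxygen to the alkyne carbon that bears hydrogen. No bond breaks as drawn. C1-N9 drops to a single bond, and C8-C6 goes from a triple bond to a double bond. The changed group sits directly on a reacting atom, C8, which gains the new bond to C1. Each product is a neutral five-membered ring of N9, C1, C8, C6 and O3, in which nitrogen and oxygen are neighbours.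

Electronic energy and the level B3LYP-D3(BJ)/def2-SVP hold for every barrier here; a barrier means, for both members, the height above the separated molecules; a gap is called only where it is larger than 1.0 kcal/mol; no structure is optimised anew in the solvent model: the geometries are the gas-phase ones.

In the gas phase the barrier is 7.0 kcal/mol for the bromo member and 11.3 kcal/mol for the methyl member: the bromo member has the lower one, by 4.3 kcal/mol.

The barriers in a conductor-like polarizable continuum model of acetonitrile are 9.9 kcal/mol for the bromo member and 14.6 kcal/mol for the methyl member; the gap is 4.7 kcal/mol, and the lower barrier is the bromo member's.

From the gas phase to the conductor-like model of acetonitrile the bromo member's barrier moves by +2.9 kcal/mol and the methyl member's by +3.3 kcal/mol; the gap between the two, counted as the methyl member's barrier less the bromo member's, changes from +4.3 kcal/mol to +4.7 kcal/mol, by 0.4 kcal/mol.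

With 266 pairs of 274 reactions of this class counted, 4.0 kcal/mol is the median size of a barrier's move and 0.4 kcal/mol that of a gap's; eight of ten gaps move by 0.8 kcal/mol or less; where the gap is called in the gas phase, in 183 pairs, the order holds in the conductor-like model of acetonitrile in 162, turns in 1 and is too close to call in 20; this pair is one of those counted.

Where a further pair of the class comes in, the gap in the gas phase carries over to the conductor-like model of acetonitrile as it is, within 0.8 kcal/mol in eight cases of ten; a single barrier is another matter: its median move, 4.0 kcal/mol, is at least twice the gap's, 0.4 kcal/mol; how true the continuum model is lies outside these numbers.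

This pair's own move of the gap, 0.4 kcal/mol, lies within the 0.8 kcal/mol of eight in ten; the bromo member has the lower barrier in the gas phase and in the conductor-like model of acetonitrile alike: the order holds.

How often such an estimate holds was counted on some computed cases of the class; for further cases it may hold less often.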